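Start with the groups around the reacting atoms in `COC/[C:7](=[CH:1]/[O:9][C:4](C)=O)[C:2](C)=[O:3]>>COC/[C:7]([CH:1]=[O:9])=[C:2](\C)[O:3][C:4](C)=O`. On the left an acetyl group sits on O9, and O9 is bonded to C1, which carries one hydrogen and is double-bonded to C7. C7 bears a methoxymethyl group and is joined to C2, and C2 carries a methyl group and the ketone oxygen O3.

Which bonds must change? The acetyl carbon C4 has to move from O9 to O3: O3-C4 forms and O9-C4 breaks. Along the backbone, C1-O9 rises to a double bond and O3-C2 drops to a single bond, while C2-C7 rises to a double bond and C7-C1 drops to a single bond.

The step drawn here, read from left to right, is a 1,5-shift of an acyl group between the two oxygens of an enol ester of a 1,3-dicarbonyl compound.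

What should such a shift cost? The forecaster reasoned that O3 would be a modest nucleophile and C4 a moderately electrophilic center. It thought that the conjugated frame would have the cyclic arrangement well prepared. The methyl group on C2 should help the attack a little. The forecaster argued that separated charge at the saddle point would go unstabilised with no catalyst present and nothing around the molecule.

And the balance between the two sides? The forecaster reasoned that trading the ketone for an aldehyde would cost energy. It thought that a tetrasubstituted enol-ester alkene and the conjugation of the new aldehyde would give some of that back. It concluded that the product side would lie above the reactant side.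

How high is the saddle point? The level is ωB97M-V/def2-TZVP//B3LYP-D3(BJ)/def2-SVP in the gas phase and the energies are given in electronic energy, unless something else is named; a barrier is counted from the reactant at its lowest located minimum. The calculation places it at a barrier of 18.1 kcal/mol in electronic energy above the reactant at its lowest located minimum at ωB97M-V/def2-TZVP//B3LYP-D3(BJ)/def2-SVP in the gas phase. The blind forecast of 31.0 kcal/mol for the barrier in electronic energy above the reactant at its lowest located minimum at ωB97M-V/def2-TZVP//B3LYP-D3(BJ)/def2-SVP in the gas phase was 12.9 kcal/mol too high.

What do the other kinds of energy make of this saddle point? Zero-point energy is the energy of vibration that every molecule retains in its lowest vibrational state. With that term included, the calculation arrives at a barrier of 17.8 kcal/mol in electronic energy with zero-point energy above the reactant at its lowest located minimum at ωB97M-V/def2-TZVP//B3LYP-D3(BJ)/def2-SVP in the gas phase. Enthalpy comes next, with a barrier of 17.1 kcal/mol in enthalpy above the reactant at its lowest located minimum at ωB97M-V/def2-TZVP//B3LYP-D3(BJ)/def2-SVP in the gas phase. The step to free energy brings a barrier of 19.6 kcal/mol in free energy (harmonic, 1 atm) above the reactant at its lowest located minimum at ωB97M-V/def2-TZVP//B3LYP-D3(BJ)/def2-SVP in the gas phase. Going from electronic energy to free energy (harmonic, 1 atm) at B3LYP-D3(BJ)/def2-SVP in the gas phase raises the barrier, counted from the reactant at its lowest located minimum, by 1.5 kcal/mol. Treating the low modes after Grimme gives a barrier of 18.9 kcal/mol in free energy (low modes after Grimme, 1 atm) above the reactant at its lowest located minimum at ωB97M-V/def2-TZVP//B3LYP-D3(BJ)/def2-SVP in the gas phase. For the other standard state, the harmonic treatment has a barrier of 19.6 kcal/mol in free energy (harmonic, 1 M) above the reactant at its lowest located minimum at ωB97M-V/def2-TZVP//B3LYP-D3(BJ)/def2-SVP in the gas phase, and the treatment after Grimme has a barrier of 18.9 kcal/mol in free energy (low modes after Grimme, 1 M) above the reactant at its lowest located minimum at ωB97M-V/def2-TZVP//B3LYP-D3(BJ)/def2-SVP in the gas phase.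

Where does the count begin? The figures so far start from the reactant at its lowest located minimum. The minimum at the reactant end of the path is a starting point of its own, and from there the calculation counts a barrier of 14.9 kcal/mol in electronic energy above the minimum at the reactant end of the path at ωB97M-V/def2-TZVP//B3LYP-D3(BJ)/def2-SVP in the gas phase.

Where does the step lead? The step has a reaction energy of 1.7 kcal/mol in electronic energy between the minima at the two ends of the path at ωB97M-V/def2-TZVP//B3LYP-D3(BJ)/def2-SVP in the gas phase. The same path has a reaction energy of 0.8 kcal/mol in electronic energy between the minima at the two ends of the path at B3LYP-D3(BJ)/def2-SVP in the gas phase. The two sides have a reaction energy of 3.8 kcal/mol in electronic energy between the separate, relaxed molecules of the two sides at ωB97M-V/def2-TZVP//B3LYP-D3(BJ)/def2-SVP in the gas phase. The blind forecast of 2.0 kcal/mol for the reaction energy in electronic energy between the separate, relaxed molecules of the two sides at ωB97M-V/def2-TZVP//B3LYP-D3(BJ)/def2-SVP in the gas phase was 1.8 kcal/mol too low, which counts as a hit.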